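Read as drawn, the reactant `C/[C:6](O[CH2:4][C:1]#N)=[N:5]\N` has C6 at its centre. C6 carries a methyl group, a double bond to N5 and an ether oxygen. N5 in turn bears an amino group. The ether oxygen leads on to the methylene carbon C4, and C4 holds the cyano carbon C1. The product `C[C@:6]1([N:5](N)[C:1]#N)O[CH2:4]1` keeps the methyl group and the oxygen on C6, but the oxygen, C4 and C6 are now joined in a three-membered ring, and the cyano group sits on N5 beside the amino group.

The bonds that must change can be read from these two drawings. C4-C6 forms and closes the small ring. N5-C1 forms, which places the cyano group on nitrogen. C4-C1 breaks, so the methylene carbon gives up the cyano group. C6-N5 drops to a single bond. At the saddle point the reacting atoms C1, C4, C6 and N5 form a ring of four atoms. The saddle point and the minima on both sides were optimised at B3LYP-D3(BJ)/def2-SVP; every other level discussed below is a single point on those geometries.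

Two questions are open. How high is the barrier for a step that moves a cyano group across four atoms while a ring closes? And how far does the number depend on the level at which it is evaluated? A convention is needed to begin with: unless something else is named, an energy here is an electronic energy at B3LYP-D3(BJ)/def2-SVP in the gas phase, and a barrier is counted from the minimum at the reactant end of the path.

For the height of the climb, the geometry's own level yields an 82.1 kcal/mol barrier in electronic energy above the minimum at the reactant end of the path at B3LYP-D3(BJ)/def2-SVP in the gas phase. With the dispersion term left out, the same structures show an 82.8 kcal/mol barrier in electronic energy above the minimum at the reactant end of the path at B3LYP/def2-SVP//B3LYP-D3(BJ)/def2-SVP in the gas phase. The next level in the series returns an 88.8 kcal/mol barrier in electronic energy above the minimum at the reactant end of the path at M06-2X/def2-TZVP//B3LYP-D3(BJ)/def2-SVP in the gas phase. The fourth evaluation finds an 87.9 kcal/mol barrier in electronic energy above the minimum at the reactant end of the path at ωB97M-V/def2-TZVP//B3LYP-D3(BJ)/def2-SVP in the gas phase.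

The reaction energies are a separate matter. Where does the product minimum lie against the reactant minimum? The optimisation level has a reaction energy in electronic energy between the minima at the two ends of the path at B3LYP-D3(BJ)/def2-SVP in the gas phase that comes to 22.7 kcal/mol. Its counterpart lacking the dispersion term has a reaction energy in electronic energy between the minima at the two ends of the path at B3LYP/def2-SVP//B3LYP-D3(BJ)/def2-SVP in the gas phase that comes to 23.4 kcal/mol. Next in the series stands a reaction energy in electronic energy between the minima at the two ends of the path at M06-2X/def2-TZVP//B3LYP-D3(BJ)/def2-SVP in the gas phase that comes to 20.9 kcal/mol. The remaining single points lead to a reaction energy in electronic energy between the minima at the two ends of the path at ωB97M-V/def2-TZVP//B3LYP-D3(BJ)/def2-SVP in the gas phase that comes to 21.7 kcal/mol.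

What is shown, then, is four barriers for this saddle point and nothing about other cases. The differences against the geometry's own level can be stated in the same order. As for the dispersion term, at B3LYP-D3(BJ)/def2-SVP, in electronic energy, the D3(BJ) dispersion term moves the barrier, counted from the minimum at the reactant end of the path, by 0.7 kcal/mol, which counts as about the same. For the third level, going from B3LYP-D3(BJ)/def2-SVP to M06-2X/def2-TZVP//B3LYP-D3(BJ)/def2-SVP, in electronic energy in the gas phase, raises the barrier, counted from the minimum at the reactant end of the path, by 6.7 kcal/mol. For the fourth, going from B3LYP-D3(BJ)/def2-SVP to ωB97M-V/def2-TZVP//B3LYP-D3(BJ)/def2-SVP, in electronic energy in the gas phase, raises the barrier, counted from the minimum at the reactant end of the path, by 5.8 kcal/mol.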